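How much does the barrier of this step depend on the level of theory?

Start with what the drawing tells you, and take the whole step in view: `O=[C:8](O)[OH:5].C/[CH:4]=[CH:7]\O>>C[C@H:4]([C:8](=O)O)[CH:7](O)[OH:5]`. In `O=[C:8](O)[OH:5]` the carbon C8 carries a doubly bonded oxygen and two hydroxyl groups, and the oxygen of one of these is O5. In `C/[CH:4]=[CH:7]\O` the double bond joins C4 and C7; C4 bears a methyl group, and C7, its neighbour, bears a hydroxyl group. Now look at `C[C@H:4]([C:8](=O)O)[CH:7](O)[OH:5]`. There C4 holds C8, which has kept its doubly bonded oxygen and its other hydroxyl group, and C7 holds two hydroxyl groups, its original one and the one with O5.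

The list of bonds can be read from this. C4-C8 forms, C7-O5 forms, C8-O5 breaks, and C7-C4 drops to a single bond. O5 keeps its hydrogen throughout. In the calculation, the reacting atoms at the saddle point form a ring of four atoms: C4, C8, O5 and C7.

That saddle point and the minima on both sides were optimised at B3LYP-D3(BJ)/def2-SVP. Every other level here is a single point on those geometries. A barrier is always a barrier at some level, so keep the name of the level beside each number. Two questions are open. What does going to each other level do to the barrier? And how high is the barrier at each level?

Unless something else is named, an energy here is an electronic energy at B3LYP-D3(BJ)/def2-SVP in the gas phase, and a barrier is counted from the separated molecules.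

Let us take the shifts first, and take the levels in order of their names: the one that keeps the basis set of the geometry, then the two that share a second basis set. Here is the first of the three: going from B3LYP-D3(BJ)/def2-SVP to B3LYP/def2-SVP//B3LYP-D3(BJ)/def2-SVP, in electronic energy in the gas phase, raises the barrier, counted from the separated molecules, by 5.3 kcal/mol. For the second, going from B3LYP-D3(BJ)/def2-SVP to M06-2X/def2-TZVP//B3LYP-D3(BJ)/def2-SVP, in electronic energy in the gas phase, raises the barrier, counted from the separated molecules, by 4.5 kcal/mol. And for the third, going from B3LYP-D3(BJ)/def2-SVP to ωB97M-V/def2-TZVP//B3LYP-D3(BJ)/def2-SVP, in electronic energy in the gas phase, raises the barrier, counted from the separated molecules, by 1.5 kcal/mol.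

Now for the barriers themselves, with the geometry's own level at the head and the other three in the same order as before. The barrier in electronic energy above the separated molecules in the gas phase, always with the saddle point and the minima on both sides as optimised at B3LYP-D3(BJ)/def2-SVP, comes to 50.7 kcal/mol at B3LYP-D3(BJ)/def2-SVP, 56.0 kcal/mol at B3LYP/def2-SVP, 55.2 kcal/mol at M06-2X/def2-TZVP and 52.3 kcal/mol at ωB97M-V/def2-TZVP.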